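Let us start with what is on the board: `CC[C:3](=O)[N:2](C)/[CH:4]=[N:1]/c1ccc([N+](=O)[O-])cc1>>CC[C:3](=O)[N:1](c1ccc([N+](=O)[O-])cc1)/[CH:4]=[N:2]/C`. On the left, C3 is the carbonyl carbon of a propanoyl group, and it sits on N2. N2 also carries a methyl group and is joined to C4. C4 bears one hydrogen and is double-bonded to N1, and N1 carries the phenyl ring with its nitro group at the opposite ring position. On the right, the same groups are there, but C3 stands on N1, next to the ring, and N2 keeps its methyl group and nothing else besides C4.

So C3-N1 forms and C3-N2 breaks, while N2-C4 rises to a double bond and C4-N1 drops to a single bond. As drawn, from left to right, this step is a 1,3-shift of an acyl group between the two nitrogens of an amidine.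

We have one saddle point for this step, optimised at B3LYP-D3(BJ)/def2-SVP together with the minima on both sides, and every other level we take up is a single point on those geometries. How high is the barrier at the geometry's own level? What do the other levels give? How far does each one lie from the geometry's own value?

Unless something else is named, barriers are counted from the reactant at its lowest located minimum and given in electronic energy, in the gas phase, at B3LYP-D3(BJ)/def2-SVP. Our starting value is a barrier that comes to 38.4 kcal/mol above the reactant at its lowest located minimum, in electronic energy at B3LYP-D3(BJ)/def2-SVP in the gas phase. Keeping the functional and changing the basis set, the calculation gives a barrier that comes to 38.5 kcal/mol above the reactant at its lowest located minimum, in electronic energy at B3LYP-D3(BJ)/6-31G(d)//B3LYP-D3(BJ)/def2-SVP in the gas phase. Now we keep the basis set of the geometry and change the functional, and we get a barrier that comes to 37.8 kcal/mol above the reactant at its lowest located minimum, in electronic energy at PBE0-D3(BJ)/def2-SVP//B3LYP-D3(BJ)/def2-SVP in the gas phase. Our last level differs in functional and basis set alike, with a barrier that comes to 42.3 kcal/mol above the reactant at its lowest located minimum, in electronic energy at M06-2X/6-31G(d)//B3LYP-D3(BJ)/def2-SVP in the gas phase.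

Now the two ends of the step. At the geometry's own level we have a reaction energy of 7.6 kcal/mol between the reactant and the product, each at its lowest located minimum, in electronic energy at B3LYP-D3(BJ)/def2-SVP in the gas phase. In the same order of levels, the next entry on the board is a reaction energy of 7.1 kcal/mol between the reactant and the product, each at its lowest located minimum, in electronic energy at B3LYP-D3(BJ)/6-31G(d)//B3LYP-D3(BJ)/def2-SVP in the gas phase. After it we write a reaction energy of 8.1 kcal/mol between the reactant and the product, each at its lowest located minimum, in electronic energy at PBE0-D3(BJ)/def2-SVP//B3LYP-D3(BJ)/def2-SVP in the gas phase. The last entry is a reaction energy of 7.3 kcal/mol between the reactant and the product, each at its lowest located minimum, in electronic energy at M06-2X/6-31G(d)//B3LYP-D3(BJ)/def2-SVP in the gas phase.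

Back to the barrier, with each level set against the geometry's own. In electronic energy in the gas phase, the change from B3LYP-D3(BJ)/def2-SVP to B3LYP-D3(BJ)/6-31G(d)//B3LYP-D3(BJ)/def2-SVP moves the barrier, counted from the reactant at its lowest located minimum, by 0.1 kcal/mol: the two values count as about the same. For the second level, in electronic energy in the gas phase, the change from B3LYP-D3(BJ)/def2-SVP to PBE0-D3(BJ)/def2-SVP//B3LYP-D3(BJ)/def2-SVP moves the barrier, counted from the reactant at its lowest located minimum, by 0.6 kcal/mol: the two values count as about the same. And for the third, in electronic energy in the gas phase, the change from B3LYP-D3(BJ)/def2-SVP to M06-2X/6-31G(d)//B3LYP-D3(BJ)/def2-SVP raises the barrier, counted from the reactant at its lowest located minimum, by 3.9 kcal/mol.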